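`C[c:9]1[n:4][n:6][cH:10][n:2][n:3]1.[CH2:8]=[CH2:11]>>C[C@@:9]12[N:4]=[N:6][C@@H:10]([N:2]=[N:3]1)[CH2:11][CH2:8]2`

`C[c:9]1[n:4][n:6][cH:10][n:2][n:3]1.FC(F)(F)[CH:8]=[CH2:11]>>C[C@@:9]12[N:4]=[N:6][C@@H:10]([N:2]=[N:3]1)[CH2:11][C@@H:8]2C(F)(F)F`

Each of the two reactions drawn here, read from left to right, is a Diels-Alder reaction of an azine with an alkene or allene.

Both reactions start from the same ring of six atoms: carbons C9 and C10 sit opposite each other, joined on one side through N3 and N2 and on the other through N4 and N6. C9 carries a methyl group and C10 a hydrogen. The partner in both is an alkene with carbons C8 and C11, and C11 is a methylene end. Two bonds form, C9-C8 and C10-C11, so the alkene spans the ring from carbon to carbon. C8-C11 drops to a single bond. In the ring, C9-N3, C9-N4, N2-C10 and N6-C10 drop to single bonds, and N3-N2 and N4-N6 rise to double bonds. The one group that is changed stands on C8: a hydrogen in the hydrogen member, a trifluoromethyl group in the trifluoromethyl member. C8 is itself a reacting atom, one that takes on a new bond. Each product is a bridged cage with C9 and C10 as bridgeheads, linked by three bridges: N3 and N2, N4 and N6, and C8 and C11.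

Either member's barrier starts from the separated molecules; gaps of 1.0 kcal/mol or less are left uncalled; the barriers are given at B3LYP-D3(BJ)/def2-SVP, in the gas phase, all of them; the geometries come from B3LYP-D3(BJ)/def2-SVP for both kinds of energy, the harmonic frequencies from the same level; a free energy here means 298.15 K and an ideal gas at 1 atm for every molecule; two freely moving molecules have become one body at the saddle point, which trades translation and rotation for vibration, and the free energy counts this trade where the electronic energy does not.

For the hydrogen member the barrier in electronic energy is 8.6 kcal/mol, for the trifluoromethyl member it is 12.3 kcal/mol; the gap is 3.7 kcal/mol, and the lower barrier is the hydrogen member's.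

In free energy one finds a barrier of 24.1 kcal/mol for the hydrogen member and of 28.7 kcal/mol for the trifluoromethyl member: the hydrogen member has the lower barrier, by 4.6 kcal/mol.

The change from electronic energy to free energy moves the hydrogen member's barrier by +15.5 kcal/mol and the trifluoromethyl member's by +16.4 kcal/mol; the trifluoromethyl member's barrier less the hydrogen member's makes a gap of +3.7 kcal/mol before the change and of +4.6 kcal/mol after, a move of 0.9 kcal/mol.

With 319 pairs of 277 reactions of this class counted, a barrier's move has a median size of 15.9 kcal/mol, a gap's move one of 0.6 kcal/mol, and eight of ten gaps move by no more than 1.1 kcal/mol; 193 of the pairs have a gap that is called in electronic energy: in free energy the order is kept in 157 of these, turned round in none and too close to call in 36; this pair is among those counted.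

For a further pair of this class, take the gap in electronic energy as the estimate of the gap in free energy, usually to within 1.1 kcal/mol; a single barrier is another matter: its median move, 15.9 kcal/mol, is at least twice the gap's, 0.6 kcal/mol; what is counted is what the change of the kind of energy does to a pair's gap, not the error of the harmonic treatment.

The gap of this pair moves by 0.9 kcal/mol, which lies within the 1.1 kcal/mol that covers eight cases of ten; the hydrogen member has the lower barrier in electronic energy and in free energy alike: the order holds.

How often such an estimate holds was counted on some computed cases of the class; for further cases it may hold less often.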